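`C/[N+:6]([CH2-:8])=[CH:1]/[C:3](C)=O.CN(C)C(=O)[C:4]#[CH:9]`

Question: which molecules meet in this step, which bonds are new between them, and what margin belongs to its computed result when the method of calculation changes?

An acetyl group sits on C1 and a methyl group on N6 of the ylide, a dimethylamide group sits on C4 of the alkyne, and the reaction as drawn is `C/[N+:6]([CH2-:8])=[CH:1]/[C:3](C)=O.CN(C)C(=O)[C:4]#[CH:9]>>CN(C)C(=O)[C:4]1=[CH:9][CH2:8][N:6](C)[C@@H:1]1[C:3](C)=O`. As drawn, from left to right, this step is a 1,3-dipolar cycloaddition of an azomethine ylide to an alkyne.

The ylide, `[CH2-:8]/[N+:6](C)=[CH:1]\[C:3](C)=O`, carries a positive formal charge on N6 and a negative one on C8, a methylene end. Its other end, C1, holds one hydrogen and is double-bonded to N6. The alkyne, `[CH:9]#[C:4]C(=O)N(C)C`, has C4 and C9 joined by a triple bond, with one hydrogen on C9. The product, `C[C:3](=O)[C@@H:1]1[C:4](C(=O)N(C)C)=[CH:9][CH2:8][N:6]1C`, is a single neutral molecule with a five-membered ring of C1, C4, C9, C8 and N6. Two bonds are new on this side: C1-C4 forms between the acetyl-bearing carbon and the amide-bearing carbon, and C8-C9 forms between the methylene carbon and the alkyne's hydrogen-bearing carbon. No bond breaks. C4-C9 drops to a double bond, and N6 is joined to C1 by a single bond. N6, now uncharged, has three carbon neighbours. C1 is a stereocentre, drawn with one defined configuration.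

The two levels differ in how the energy is computed, not in the structures: the geometries are those of B3LYP-D3(BJ)/def2-SVP; reaction energies are differences between the separate, relaxed molecules of the two sides; all energies are electronic energies in the gas phase. The reaction energy of this step is -70.5 kcal/mol at B3LYP-D3(BJ)/def2-SVP, -73.1 kcal/mol at ωB97M-V/def2-TZVP: a shift of -2.6 kcal/mol. For this class (482 counted steps), shifts run from -5.5 kcal/mol to -1.4 kcal/mol in eight cases of ten, with a median of -3.8 kcal/mol; this step, one of those counted, lies inside that span. On a further step of the class, the class's rule gives that step's reaction energy at ωB97M-V/def2-TZVP as the one at B3LYP-D3(BJ)/def2-SVP less 3.8 kcal/mol; 2.4 kcal/mol is the margin, that span's farthest reach from its median; the margin tells how well the one level can stand in for the other in this class, not how accurate either is. On this step: -70.5 kcal/mol less 3.8 kcal/mol gives -74.3 kcal/mol, against -73.1 kcal/mol at ωB97M-V/def2-TZVP; the two values lie 1.2 kcal/mol apart, inside the margin.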